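What is the barrier of the step `C1CC[CH:4]=[C:1]([CH:7]=[CH2:2])C1.c1ccc([CH:9]=[S:8])cc1>>c1ccc([C@@H:9]2[CH2:2][CH:7]=[C:1]3CCCC[C@@H:4]3[S:8]2)cc1`, given that one saddle point can be quoted as several different numbers?

In the diene `[CH2:2]=[CH:7][C:1]1=[CH:4]CCCC1`, a vinyl group sits on the ring carbon C1: C7 is its inner carbon and C2 its methylene end. C4 is the ring carbon joined to C1 by the ring's double bond, and it carries one hydrogen. In the thiocarbonyl compound `[S:8]=[CH:9]c1ccccc1`, C9 carries a phenyl group and one hydrogen and is doubly bonded to S8. As drawn, from left to right, this step is a hetero-Diels-Alder reaction of a diene with a thiocarbonyl compound. C2-C9 forms and C4-S8 forms. C7-C1 rises to a double bond. C2-C7 drops to a single bond, C1-C4 drops to a single bond, and C9-S8 drops to a single bond. The reacting atoms form a ring of six atoms at the transition state, which is endo with phenyl as the reference group.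

How high is this saddle point? How does its height read in each kind of energy, and how does it read at each level of theory?

What follows is electronic energy at ωB97M-V/def2-TZVP on geometries from B3LYP-D3(BJ)/def2-SVP in the gas phase, with each barrier counted from the separated molecules, wherever nothing else is named. On that basis the calculation gives a barrier of 7.9 kcal/mol at ωB97M-V/def2-TZVP//B3LYP-D3(BJ)/def2-SVP in the gas phase, in electronic energy, above the separated molecules.

Now the kinds of energy, one at a time. Zero-point energy comes first, and the computed value is a barrier of 9.2 kcal/mol at ωB97M-V/def2-TZVP//B3LYP-D3(BJ)/def2-SVP in the gas phase, in electronic energy with zero-point energy, above the separated molecules. As a shift, the barrier, counted from the separated molecules, rises by 1.3 kcal/mol when electronic energy with zero-point energy takes the place of electronic energy at B3LYP-D3(BJ)/def2-SVP in the gas phase.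

The enthalpy of activation is the enthalpy of the transition state minus that of the separated reactants.

Next comes a barrier of 8.7 kcal/mol at ωB97M-V/def2-TZVP//B3LYP-D3(BJ)/def2-SVP in the gas phase, in enthalpy, above the separated molecules. As a shift, the barrier, counted from the separated molecules, moves by 0.8 kcal/mol when enthalpy takes the place of electronic energy at B3LYP-D3(BJ)/def2-SVP in the gas phase: the two values count as about the same.

Free energy in the harmonic treatment brings a barrier of 22.5 kcal/mol at ωB97M-V/def2-TZVP//B3LYP-D3(BJ)/def2-SVP in the gas phase, in free energy (harmonic, 1 atm), above the separated molecules. Here the barrier, counted from the separated molecules, rises by 14.6 kcal/mol when free energy (harmonic, 1 atm) takes the place of electronic energy at B3LYP-D3(BJ)/def2-SVP in the gas phase.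

The treatment of the low modes is the next choice, and it brings a barrier of 23.6 kcal/mol at ωB97M-V/def2-TZVP//B3LYP-D3(BJ)/def2-SVP in the gas phase, in free energy (low modes after Grimme, 1 atm), above the separated molecules. Here the barrier, counted from the separated molecules, rises by 15.7 kcal/mol when free energy (low modes after Grimme, 1 atm) takes the place of electronic energy at B3LYP-D3(BJ)/def2-SVP in the gas phase.

The standard state is the last choice. The harmonic treatment then stands at a barrier of 20.6 kcal/mol at ωB97M-V/def2-TZVP//B3LYP-D3(BJ)/def2-SVP in the gas phase, in free energy (harmonic, 1 M), above the separated molecules. In this case the barrier, counted from the separated molecules, rises by 12.7 kcal/mol when free energy (harmonic, 1 M) takes the place of electronic energy at B3LYP-D3(BJ)/def2-SVP in the gas phase. The low-mode treatment stands at a barrier of 21.7 kcal/mol at ωB97M-V/def2-TZVP//B3LYP-D3(BJ)/def2-SVP in the gas phase, in free energy (low modes after Grimme, 1 M), above the separated molecules. In this case the barrier, counted from the separated molecules, rises by 13.8 kcal/mol when free energy (low modes after Grimme, 1 M) takes the place of electronic energy at B3LYP-D3(BJ)/def2-SVP in the gas phase.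

The second question keeps the geometries and varies the method. Level after level on the same structures (the saddle point and the minima on both sides, from B3LYP-D3(BJ)/def2-SVP), the barrier in electronic energy above the separated molecules in the gas phase reads 2.1 kcal/mol at B3LYP-D3(BJ)/def2-SVP, 15.0 kcal/mol at B3LYP/6-31G(d), 2.4 kcal/mol at B3LYP-D3(BJ)/6-31G(d), 8.2 kcal/mol at ωB97X-D/6-311+G(d,p) and 7.9 kcal/mol at ωB97M-V/def2-TZVP. Each entry can also be read as a shift. Set against B3LYP-D3(BJ)/def2-SVP, B3LYP/6-31G(d)//B3LYP-D3(BJ)/def2-SVP raises the barrier, counted from the separated molecules, by 12.9 kcal/mol; both barriers are in electronic energy in the gas phase. Next, set against B3LYP-D3(BJ)/def2-SVP, B3LYP-D3(BJ)/6-31G(d)//B3LYP-D3(BJ)/def2-SVP moves the barrier, counted from the separated molecules, by 0.3 kcal/mol: the two values count as about the same; both barriers are in electronic energy in the gas phase. Finally, set against B3LYP-D3(BJ)/def2-SVP, ωB97X-D/6-311+G(d,p)//B3LYP-D3(BJ)/def2-SVP raises the barrier, counted from the separated molecules, by 6.1 kcal/mol; both barriers are in electronic energy in the gas phase.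

What remains is where the step leads, which is the product `C1=C2CCCC[C@@H]2S[C@H](c2ccccc2)C1`. The step has a reaction energy of -22.8 kcal/mol at B3LYP-D3(BJ)/def2-SVP in the gas phase, in electronic energy, between the minima at the two ends of the path. The step shows a reaction energy of -28.3 kcal/mol at ωB97M-V/def2-TZVP//B3LYP-D3(BJ)/def2-SVP in the gas phase, in electronic energy, between the minima at the two ends of the path.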